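The forecaster saw the drawn structures, the list of bonds that change, and the kind of quantity that was asked for; it saw no energy, no length and no bond order from the calculation. The reaction is `[CH:8]#[N+:5][CH2-:3].CC(=O)N(C)[C:9](C)=[CH2:6]>>CC(=O)N(C)[C@:9]1(C)[CH:8]=[N:5][CH2:3][CH2:6]1`. In the naming used below, partner A is `[CH:8]#[N+:5][CH2-:3]`, which bears C3, N5 and C8, and partner B is `[CH2:6]=[C:9](C)N(C)C(C)=O`, which bears C6 and C9. As drawn, partner A is a chain of three heavy atoms with a formal positive charge on N5 and a formal negative charge on the methylene carbon C3, while C8 at the other end bears one hydrogen. In partner B the terminal methylene carbon C6 is doubly bonded to C9, and C9 also bears a methyl group and the nitrogen of an N-methylacetamide group. C3-C6 forms and C8-C9 forms, so a ring closes. The product `CC(=O)N(C)[C@:9]1(C)[CH:8]=[N:5][CH2:3][CH2:6]1` holds a five-membered ring with a carbon-nitrogen double bond, and in it C9 has four substituents other than hydrogen.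

The forecaster reasoned that a dipole of this type would have a high-lying occupied orbital and that its barriers with alkenes should therefore be low. It thought that the alkene of partner B would itself be rich in electrons, so that the orbital match should be less than ideal. It also expected the approach of C8 to C9 to be made harder by the methyl group and the acylated nitrogen on that carbon. The forecaster concluded that these two effects should push the barrier up from the very low values it would assign to an electron-poor alkene. The forecaster argued that the exchange of two pi bonds and the formal charge separation for two sigma bonds should release much energy, so that the transition state should lie early. On the lengths, the forecaster judged C3 to be the more nucleophilic end of partner A (probably a mistake, since in a nitrile ylide that end is usually the nitrile carbon, here C8) and C6 the more accessible carbon of partner B, so that the C3-C6 contact should be the shorter one. The forecaster thought that C8-C9 should remain the longer contact, since the dipole would also have to bend.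

The geometry of the saddle point comes into view with the contact at the substituted carbon, where the optimised structure has C8-C9 measuring 2.48 Å at the transition state. The forecast of 2.65 Å for C8-C9 was 0.17 Å too long. At the methylene ends the same structure shows C3-C6 measuring 2.36 Å. For this contact, the forecast of 2.25 Å for C3-C6 was 0.11 Å too short, which counts as a hit.

How far the bonding has come is a matter of bond orders, and here charges are IAO charges and bond orders are Wiberg bond orders in the IAO basis, at B3LYP-D3(BJ)/def2-SVP. On that scale C8-C9 has made 24% of its change in bond order at the transition state, and C3-C6 has made 29% of its change in bond order. Within the alkene the calculation finds C9-C6 with a bond order of 1.61. As to the position of the saddle point along the path, the blind forecast that the transition state would be early holds: the transition state is early.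

The height of the saddle point remains, and a convention is needed for it: unless something else is named, an energy here is an electronic energy at ωB97M-V/def2-TZVP on geometries from B3LYP-D3(BJ)/def2-SVP in the gas phase, and a barrier is counted from the separated molecules. The energy of the product side is given as a reaction energy in electronic energy between the separate, relaxed molecules of the two sides at ωB97M-V/def2-TZVP//B3LYP-D3(BJ)/def2-SVP in the gas phase that comes to -71.2 kcal/mol. The climb to the saddle point is a barrier in electronic energy above the separated molecules at ωB97M-V/def2-TZVP//B3LYP-D3(BJ)/def2-SVP in the gas phase that comes to 10.6 kcal/mol. The blind forecast of 11.0 kcal/mol for the barrier in electronic energy above the separated molecules at ωB97M-V/def2-TZVP//B3LYP-D3(BJ)/def2-SVP in the gas phase was 0.4 kcal/mol too high, which counts as a hit.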